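`C[CH:7]=[C:9]=O.CC(C)[CH:8]=[O:5]>>CC(C)[C@H:8]1[C@H:7](C)[C:9](=O)[O:5]1`

`O=[C:9]=[CH:7]F.CC(C)[CH:8]=[O:5]>>CC(C)[C@H:8]1[C@H:7](F)[C:9](=O)[O:5]1`

The two reactions drawn here belong to one class: read from left to right, each is a [2+2] cycloaddition of a ketene with a carbonyl compound to a beta-lactone.

Same in both: the partner is an aldehyde carrying an isopropyl group, with carbonyl carbon C8 and carbonyl oxygen O5, and the ketene has its central carbon C9 double-bonded to its own oxygen and to C7. Two bonds form, in the methyl member and the fluoro member alike: C7-C8 and C9-O5. Nothing breaks outright as drawn. C7-C9 drops to a single bond, and C8-O5 drops to a single bond. The one change is the group on C7: a methyl group in the methyl member, a fluorine atom in the fluoro member. So it sits directly on a reacting atom, one that gains a bond. Each product is a four-membered ring of three carbons and one oxygen. In that ring, C9 keeps its carbonyl oxygen, C8 carries the isopropyl group, and C7 carries the varied group.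

Every barrier below is computed at B3LYP-D3(BJ)/def2-SVP in the gas phase; two barriers that lie 1.0 kcal/mol or less apart count as too close to call; one set of geometries, from B3LYP-D3(BJ)/def2-SVP, serves both kinds of energy, and the harmonic frequencies come from there too; for either member a barrier is the height above the separated molecules; to get the zero-point-corrected energy, the harmonic vibrations' zero-point energy is added to the electronic energy.

In electronic energy the calculation gives 18.9 kcal/mol for the methyl member and 8.0 kcal/mol for the fluoro member; between the two lies a gap of 10.9 kcal/mol, the fluoro member being the lower.

The methyl member's barrier stands at 20.6 kcal/mol and the fluoro member's at 9.8 kcal/mol in the zero-point-corrected energy; between the two lies a gap of 10.8 kcal/mol, the fluoro member being the lower.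

The methyl member's barrier moves by +1.7 kcal/mol from electronic energy to the zero-point-corrected energy, the fluoro member's by +1.8 kcal/mol; with its sign, as the fluoro member's barrier less the methyl member's, the gap reads -10.9 kcal/mol and then -10.8 kcal/mol: a move of 0.1 kcal/mol.

Over 461 counted pairs, made of 357 reactions of this class, the same change of the kind of energy moves a barrier by 1.6 kcal/mol in the median and a pair's gap by 0.1 kcal/mol, sizes without sign; eight of ten gaps move by 0.3 kcal/mol or less; of the 338 pairs whose gap is called in electronic energy, the order is kept in the zero-point-corrected energy by 333, turned round by none and too close to call for 5; this pair is one of those counted.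

Turning to a further pair of the class, take the gap in electronic energy as the estimate of the gap in the zero-point-corrected energy, usually to within 0.3 kcal/mol; against a gap's 0.1 kcal/mol, a barrier's own median move is 1.6 kcal/mol: twice as much or more; how true the harmonic treatment is lies outside these numbers.

With 0.1 kcal/mol, the move of this pair's gap lies within the 0.3 kcal/mol that eight of ten keep; and the order stands: the lower barrier is the fluoro member's in electronic energy and in the zero-point-corrected energy.

How often such an estimate holds was counted on some computed cases of the class; for further cases it may hold less often.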